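Bonds to make and break, in `c1c(F)c(c(-c2[c:2]([Cl:8])ncn2-c2ccc(Cl)cc2)c(c1)F)F.C[S-:3]>>[S:3]([c:2]1c(-c2c(F)c(ccc2F)F)n(cn1)-c1ccc(Cl)cc1)C.[Cl-:8]`: C2-S3 forms and C2-Cl8 breaks. The step is an attack by an anion on an aromatic carbon that bears a halogen. The substrate has a five-membered ring with two nitrogens. One nitrogen bears a chlorophenyl group, and the ring carbon next to that nitrogen bears a trifluorophenyl group. C2 carries Cl8 and is bonded to the other ring nitrogen and to the carbon with the trifluorophenyl group. The methanethiolate brings S3, which has a methyl group and the formal negative charge. In the products that charge stands on the chloride, Cl8, and S3 is bonded to C2.

How high is the saddle point between the two sides? And what does "the barrier" mean here: which kind of energy, counted from which zero?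

The convention: the measure is gas-phase electronic energy, from the separated molecules, unless noted. The origin of both energies and geometries is OrbMol v2 (a neural network potential). The computation yields a 4.1 kcal/mol barrier in electronic energy above the separate molecules. One starting conformer underlies the barrier.

That is the bare electronic energy. The next kind on hand is free energy, with low modes treated after Grimme. That treatment places each vibration between a spring-like oscillator and a free rotor, and the softer the vibration, the closer to the rotor. The barrier counted from the separated molecules rises by 11.6 kcal/mol when free energy (low modes after Grimme, 1 atm and 298 K) is used instead of electronic energy. In free energy the saddle point stands at a 15.7 kcal/mol barrier in free energy above the separated molecules.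

Next question: from where is the barrier counted? For two partners there are two zeros. In electronic energy the same saddle point carries a 27.9 kcal/mol barrier in electronic energy above the complex of the two partners. Counting from the two partners' complex instead of the separated molecules adds 23.8 kcal/mol to the electronic barrier. In free energy this saddle point carries a 28.2 kcal/mol barrier in free energy above the partners' complex.

The step has a reaction energy of -18.8 kcal/mol in electronic energy between the path's two minima, with the products together as one complex (a count from the complex of the reactants, not from the isolated molecules). The potential aims to copy ωB97M-V with def2-TZVPD. The energy of the saddle point was lowered by three tenths of a kcal/mol, to match DFT on steps of this kind.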